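`C=C[N:1]=[N+:7]=[N-:5].COC(=O)OC[C:3]#[CH:4]>>C=C[n:1]1[n:7][n:5][c:3](COC(=O)OC)[cH:4]1`

`C[N:1]=[N+:7]=[N-:5].COC(=O)OC[C:3]#[CH:4]>>COC(=O)OC[c:3]1[n:5][n:7][n:1](C)[cH:4]1`

The two reactions drawn here belong to one class: read from left to right, each is a 1,3-dipolar cycloaddition of an azide to an alkyne.

What stays the same in the vinyl member and the methyl member is the alkyne, methyl propargyl carbonate. Its terminal carbon, C4, carries a hydrogen; its inner carbon, C3, carries a methylene group, and that methylene is joined through an oxygen to a carbonate whose other single-bonded oxygen bears a methyl group. The other partner in each member is an organic azide, a chain of three nitrogens: N1 carries the substituent, N7 in the middle has a formal positive charge, and N5 at the end has a formal negative charge. Two bonds form in both members, N1-C4 and N5-C3, and no bond breaks. These two bonds join the ends of the azide chain to the two alkyne carbons, so a five-membered ring closes from N1, N7, N5, C3 and C4. The one group that is changed stands on N1, an atom that forms a new bond: a vinyl group in the vinyl member, a methyl group in the methyl member. Each product is a triazole with the member's group on N1, the methylene carbonate chain on C3 and the hydrogen on C4.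

No lower barrier is named where the two lie within 1.0 kcal/mol; both levels use one set of geometries, optimised at B3LYP-D3(BJ)/def2-SVP; electronic energy and the gas phase apply to every barrier here; either member's barrier starts from the separated molecules.

The vinyl member's barrier stands at 21.2 kcal/mol and the methyl member's at 19.7 kcal/mol at M06-2X/def2-TZVP, a gap of 1.5 kcal/mol with the methyl member as the lower.

For the vinyl member the barrier at ωB97M-V/def2-TZVP is 18.7 kcal/mol, for the methyl member it is 17.4 kcal/mol; between the two lies a gap of 1.3 kcal/mol, the methyl member being the lower.

From M06-2X/def2-TZVP to ωB97M-V/def2-TZVP the vinyl member's barrier moves by -2.5 kcal/mol and the methyl member's by -2.3 kcal/mol: the gap (the methyl member's barrier less the vinyl member's) goes from -1.5 kcal/mol to -1.3 kcal/mol and so moves by 0.2 kcal/mol.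

Across 420 counted pairs of 327 reactions in this class, a gap moves by 0.1 kcal/mol in the median where a barrier moves by 2.6 kcal/mol (sizes alone), and by 0.3 kcal/mol or less in eight pairs of ten; counted over the 229 pairs whose gap is called at M06-2X/def2-TZVP: the same order at ωB97M-V/def2-TZVP in 217, the other order in none, too close to call in 12; this pair is one of those counted.

Should a further pair of this class come up, take the gap at M06-2X/def2-TZVP as the estimate of the gap at ωB97M-V/def2-TZVP, usually to within 0.3 kcal/mol; the barriers themselves move at least twice as far: 2.6 kcal/mol in the median against 0.1 kcal/mol; how true either level is lies outside these numbers.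

This pair's own move of the gap, 0.2 kcal/mol, lies within the 0.3 kcal/mol that covers eight cases of ten; and the order stands: the lower barrier is the methyl member's at M06-2X/def2-TZVP and at ωB97M-V/def2-TZVP.

How often such an estimate holds was counted on some computed cases of the class; for further cases it may hold less often.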